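You asked: how far does the barrier of this step differ from one level of theory to another?

Start with what sits on the reacting atoms in `CC[c:8]1o[cH:4][cH:7][cH:2]1.Fc1cccc([CH:1]=[O:5])c1>>CC[C@@:8]12O[C@@H:4]([CH:7]=[CH:2]1)[O:5][C@@H:1]2c1cccc(F)c1`. In the five-membered ring, C8 carries the ethyl group and stands next to the ring oxygen. C4, on the other side of that oxygen, carries a hydrogen. In the other molecule, C1 is the aldehyde carbon, double-bonded to O5, and it carries the benzene ring with fluorine in the meta position.

Now compare the two sides. Two bonds form, C8-C1 and C4-O5. C1-O5 drops to a single bond, C8-C2 and C7-C4 each drop to a single bond, and C2-C7 rises to a double bond. The ring oxygen keeps its bonds to C8 and C4.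

As drawn, from left to right, this step is a hetero-Diels-Alder reaction of a diene with a heterodienophile.

The transition state is exo, and at this saddle point the reacting atoms form a ring of six atoms. The saddle point and the minima on both sides were optimised at B3LYP-D3(BJ)/def2-SVP, in the gas phase. Every other level here is a single point on those geometries.

So what does each change of level do to the barrier, and what values result? For the energies, unless something else is named, barriers are counted from the separated molecules and given in electronic energy, in the gas phase, at B3LYP-D3(BJ)/def2-SVP.

Take the shifts one level at a time. In the calculation, going from B3LYP-D3(BJ)/def2-SVP to M06-2X/6-311+G(d,p)//B3LYP-D3(BJ)/def2-SVP, in electronic energy in the gas phase, moves the barrier, counted from the separated molecules, by 0.3 kcal/mol: the two values count as about the same. Now keep the functional's name and take another basis set: going from B3LYP-D3(BJ)/def2-SVP to M06-2X/6-31G(d)//B3LYP-D3(BJ)/def2-SVP, in electronic energy in the gas phase, lowers the barrier, counted from the separated molecules, by 1.9 kcal/mol. Next comes a new functional with its own basis set: going from B3LYP-D3(BJ)/def2-SVP to PBE0-D3(BJ)/def2-TZVP//B3LYP-D3(BJ)/def2-SVP, in electronic energy in the gas phase, lowers the barrier, counted from the separated molecules, by 1.7 kcal/mol. A third functional name follows: going from B3LYP-D3(BJ)/def2-SVP to ωB97X-D/6-311+G(d,p)//B3LYP-D3(BJ)/def2-SVP, in electronic energy in the gas phase, raises the barrier, counted from the separated molecules, by 1.8 kcal/mol. The same name with another basis set completes the series: going from B3LYP-D3(BJ)/def2-SVP to ωB97X-D/def2-SVP//B3LYP-D3(BJ)/def2-SVP, in electronic energy in the gas phase, moves the barrier, counted from the separated molecules, by 0.3 kcal/mol: the two values count as about the same.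

Those are the differences. Now for the barriers themselves, beginning with the geometry's own level and then in the same order as the shifts. Keeping the structures of the saddle point and of the minima on both sides as B3LYP-D3(BJ)/def2-SVP gave them, the barrier in electronic energy above the separated molecules in the gas phase is 23.7 kcal/mol at B3LYP-D3(BJ)/def2-SVP, 23.4 kcal/mol at M06-2X/6-311+G(d,p), 21.8 kcal/mol at M06-2X/6-31G(d), 22.0 kcal/mol at PBE0-D3(BJ)/def2-TZVP, 25.5 kcal/mol at ωB97X-D/6-311+G(d,p) and 24.0 kcal/mol at ωB97X-D/def2-SVP.

And what is the reaction energy at each of these levels? Here the product is counted against the two starting molecules.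

The series opens with an 8.0 kcal/mol reaction energy at B3LYP-D3(BJ)/def2-SVP in the gas phase, in electronic energy, between the separate, relaxed molecules of the two sides. Next in the same order stands a 3.1 kcal/mol reaction energy at M06-2X/6-311+G(d,p)//B3LYP-D3(BJ)/def2-SVP in the gas phase, in electronic energy, between the separate, relaxed molecules of the two sides. Its partner with another basis set is a 0.3 kcal/mol reaction energy at M06-2X/6-31G(d)//B3LYP-D3(BJ)/def2-SVP in the gas phase, in electronic energy, between the separate, relaxed molecules of the two sides. The new functional brings a 3.1 kcal/mol reaction energy at PBE0-D3(BJ)/def2-TZVP//B3LYP-D3(BJ)/def2-SVP in the gas phase, in electronic energy, between the separate, relaxed molecules of the two sides. The third functional name brings a 5.1 kcal/mol reaction energy at ωB97X-D/6-311+G(d,p)//B3LYP-D3(BJ)/def2-SVP in the gas phase, in electronic energy, between the separate, relaxed molecules of the two sides, and with its other basis set the calculation gives a 2.9 kcal/mol reaction energy at ωB97X-D/def2-SVP//B3LYP-D3(BJ)/def2-SVP in the gas phase, in electronic energy, between the separate, relaxed molecules of the two sides.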